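`C[n:3]1[n:8][n:7][c:2](-c2ccc(Cl)cc2)[n:4]1`

Let us start with the two bonds that have to break, C2-N7 and N3-N8. We draw the reactant on the board, `C[n:3]1[n:8][n:7][c:2](-c2ccc(Cl)cc2)[n:4]1`: a five-membered ring of four nitrogens and one carbon, with the methyl group on N3 and the chlorophenyl group on C2. Going round the ring, we pass N3, N8, N7, C2 and N4. Cutting the two bonds lifts N8 and N7 out of the ring as a pair, and they leave as dinitrogen, `[N:8]#[N:7]`, with N8-N7 drawn as a triple bond.

What stays behind is an open chain, `C[N-:3][N+:4]#[C:2]c1ccc(Cl)cc1`. N3 remains joined to N4 and carries a formal negative charge, N4 carries a formal positive charge, and C2-N4 is drawn as a triple bond. No bond forms between atoms that were apart in the ring; the other two changes are changes of bond order.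

The calculation locates the saddle point of this step and the minima on both sides at B3LYP-D3(BJ)/def2-SVP. The level is B3LYP-D3(BJ)/def2-SVP in the gas phase and the energies are given in electronic energy, unless something else is named; a barrier is counted from the reactant at its lowest located minimum. How high is that saddle point? And what becomes of the number when we keep the structures and change the level?

We have two single points on these geometries, and we take B3LYP-D3(BJ)/6-31G(d) and then M06-2X/def2-TZVP. Set against B3LYP-D3(BJ)/def2-SVP, B3LYP-D3(BJ)/6-31G(d)//B3LYP-D3(BJ)/def2-SVP lowers the barrier, counted from the reactant at its lowest located minimum, by 1.2 kcal/mol, both in electronic energy in the gas phase. We turn to the second single point. Set against B3LYP-D3(BJ)/def2-SVP, M06-2X/def2-TZVP//B3LYP-D3(BJ)/def2-SVP raises the barrier, counted from the reactant at its lowest located minimum, by 6.7 kcal/mol, both in electronic energy in the gas phase.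

Now we write the barriers themselves on the board: with the saddle point and the minima on both sides kept as optimised at B3LYP-D3(BJ)/def2-SVP, the barrier in electronic energy above the reactant at its lowest located minimum in the gas phase comes to 44.4 kcal/mol at B3LYP-D3(BJ)/def2-SVP, 43.2 kcal/mol at B3LYP-D3(BJ)/6-31G(d) and 51.1 kcal/mol at M06-2X/def2-TZVP.

There remains the energy between the two sides of the step, the ring on the left and the two separate products on the right. What is that gap at each level? The calculation has a reaction energy in electronic energy between the separate, relaxed molecules of the two sides at B3LYP-D3(BJ)/def2-SVP in the gas phase that comes to 28.4 kcal/mol. Next on the board comes a reaction energy in electronic energy between the separate, relaxed molecules of the two sides at B3LYP-D3(BJ)/6-31G(d)//B3LYP-D3(BJ)/def2-SVP in the gas phase that comes to 28.9 kcal/mol. Our last entry is a reaction energy in electronic energy between the separate, relaxed molecules of the two sides at M06-2X/def2-TZVP//B3LYP-D3(BJ)/def2-SVP in the gas phase that comes to 25.6 kcal/mol.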